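Which bonds have to be made, and which broken, between the labelled atoms of this reaction? Take it as drawn: `c1coc([C:9]#[N+:1][N-:3][CH:4]=[CH2:7])n1>>c1coc([C:9]2=[N:1][N:3]=[CH:4][CH2:7]2)n1`. The step drawn here, read from left to right, is a 1,5-electrocyclisation of an N-vinyl nitrile imine.

Start with the bond you have to make: C9-C7, which joins the two ends of a chain. And what has to break outright? Nothing, as drawn: every pair of atoms joined on the left stays joined on the right. Three of those bonds change their drawn order instead. C9-N1 drops from a triple bond to a double bond. C4-C7 drops to a single bond. N3-C4 rises to a double bond.

What are you looking at on the left? An open chain of five atoms, C9, N1, N3, C4 and C7, attached to an oxazole ring. C9 is the chain atom that bears this ring, through the ring carbon lying between the ring oxygen and the ring nitrogen. N1 carries a formal positive charge and N3 a formal negative charge, so the reactant is drawn with separated charges. C4 bears one hydrogen, and C7 is a methylene end with two hydrogens. The oxazole ring itself has no bond that changes in this step.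

And on the right? You have a molecule drawn with no formal charges and a new five-membered ring, which holds all five chain atoms. C9 now bears the oxazole ring and C7 together, and C7 has become a ring methylene.

Geometries from B3LYP-D3(BJ)/def2-SVP; on them electronic energies in the gas phase, barriers from the reactant at its lowest located minimum.

17.3 kcal/mol at M06-2X/def2-TZVP, 13.2 kcal/mol at ωB97M-V/def2-TZVP: this step's barrier moves by -4.1 kcal/mol between the two.

For that change the class's median is -4.1 kcal/mol over 100 steps computed alike; eight of ten lie between -5.1 kcal/mol and -3.7 kcal/mol; this step lies inside that span.

In eight of ten or more of these steps the class's median, added to the barrier at M06-2X/def2-TZVP, gave the barrier at ωB97M-V/def2-TZVP to within 1.0 kcal/mol: on a next step of the class computed alike allow for that much.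

For this step the sum is 13.2 kcal/mol and the barrier at ωB97M-V/def2-TZVP 13.2 kcal/mol: 0.0 kcal/mol apart, within the allowance; taken as it is, the barrier at M06-2X/def2-TZVP misses that at ωB97M-V/def2-TZVP by 4.1 kcal/mol; this step is one of the 100 steps counted.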